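What happens to the bonds when this hydroxy amide reacts, and what barrier does the step have?

Start from the groups on the drawing, `C[CH2:7][CH:6](C[C:4](N)=[O:1])[OH:3]>>C[CH2:7][C:4](N)(C[CH:6]=[O:3])[OH:1]`: C4 is the carbonyl carbon of a primary amide, C6 is a secondary alcohol carbon, and one unlabelled methylene stands between them. A carbon-carbon bond forms, a hydrogen-oxygen bond forms, a carbon-carbon bond breaks, a hydrogen-oxygen bond breaks, a carbon-oxygen single bond becomes a double bond and a carbon-oxygen double bond becomes a single bond: this step and the other members of its class, steps that start from one molecule, taken from two public data sets and computed anew, share this pattern of bonds. Of a structure only the changing bonds, and which of them have an atom in common, decide on membership; 10 non-hydrogen atoms is the largest member's size.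

Take the reactant's atoms in turn. C4 carries O1 as its carbonyl oxygen and an amino group. C6 carries the hydroxyl O3-H3, one hydrogen and C7, a methylene whose other neighbour is a methyl group. C6-C7 breaks and C7-C4 forms, and the ethyl group ends up on the amide carbon. O3-H3 breaks and O1-H3 forms, with H3 going from one oxygen to the other. C6-O3 rises to a double bond, and C4-O1 drops to a single bond. At the saddle point the reacting atoms C4, O1, H3, O3, C6 and C7 form a ring of six atoms. The product is new at two centres: C4 now bears the ethyl group, the amino group, a hydroxyl and the chain methylene, and C6 is an aldehyde carbon with O3 as its carbonyl oxygen.

On geometries from B3LYP-D3(BJ)/def2-SVP throughout: electronic energies in the gas phase, with barriers from the minimum at the reactant end of the path. 75.6 kcal/mol at B3LYP/def2-SVP, 73.7 kcal/mol at B3LYP-D3(BJ)/def2-SVP: this step's barrier moves by -1.9 kcal/mol between the two. Of its class 178 steps are computed alike: for them that move has a median of -0.9 kcal/mol, and eight of ten lie between -1.9 kcal/mol and 0.0 kcal/mol: this step lies at the lower edge of that span. The class moves by -0.9 kcal/mol in the median, by less than its allowance; on a single step the median may help or not; the barrier at B3LYP-D3(BJ)/def2-SVP of a next step computed alike is estimated by its barrier at B3LYP/def2-SVP with the class's median added, give or take 1.0 kcal/mol: the sum lay that near in eight of ten or more of the steps counted. Taken as it is, this step's barrier at B3LYP/def2-SVP misses the one at B3LYP-D3(BJ)/def2-SVP by 1.9 kcal/mol; the sum with the median, 74.7 kcal/mol, is 1.0 kcal/mol off, within the allowance. The 178 steps counted include this step.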